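Notes to self, to rebuild this from the drawing later.

Start at the reactant end, with `CCOC(=O)[C:2](=[O:1])[CH2:9][SiH:7](C)C`. Read it atom by atom. C2 is the ketone carbon: it carries O1 through a double bond, the ester group on one side and the methylene carbon C9 on the other. Two carbonyl groups stand side by side here, the ketone at C2 and the ester next to it. C9 is bonded to Si7, and Si7 also holds one hydrogen and two methyl groups. O1 has no bond to silicon here.

The whole change as drawn is `CCOC(=O)[C:2](=[O:1])[CH2:9][SiH:7](C)C>>CCOC(=O)[C:2]([O:1][SiH:7](C)C)=[CH2:9]`. On the right-hand side Si7 stands on O1, C9 has become a terminal methylene, and C2 carries O1 through a single bond. The hydrogen and the two methyl groups stay on Si7, and the ester group stays on C2 as it was. Counting at silicon: Si7 has four bonds on both sides, with C9 as the fourth on the left and O1 as the fourth on the right. As drawn, from left to right, this step is a 1,3-shift of a silyl group from carbon to oxygen.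

So the drawing asks for this: Si7-O1 forms and Si7-C9 breaks. C9-C2 rises to a double bond and C2-O1 drops to a single bond. Both C9 and O1 stay on C2, so the chain of those three atoms stays whole and Si7 alone changes its partner.

The conventions for the numbers: the level is B3LYP-D3(BJ)/def2-SVP in the gas phase and the energies are given in electronic energy, unless something else is named; a barrier is counted from the minimum at the reactant end of the path. Also, by bond order is meant the Wiberg bond order in the IAO basis, by charge the IAO charge.

The atoms to watch are Si7, O1 and C9. 25% into the stretch of the path in which the bonds change, the electronic energy at B3LYP-D3(BJ)/def2-SVP in the gas phase stands at 28.2 kcal/mol above the minimum at the reactant end of the path; Si7-O1 is 2.18 Å long (bond order 0.19), Si7-C9 is 2.09 Å long (0.67).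

Where, on the way of Si7 from C9 to O1, does the transition state lie? The transition state lies at 48% of the stretch of the path in which the bonds change. How high is that transition state for Si7? The calculation gives a barrier of 35.8 kcal/mol in electronic energy above the minimum at the reactant end of the path at B3LYP-D3(BJ)/def2-SVP in the gas phase. Beside it stands a barrier of 32.3 kcal/mol in electronic energy above the minimum at the reactant end of the path at ωB97M-V/def2-TZVP//B3LYP-D3(BJ)/def2-SVP in the gas phase. How far have the bond changes at Si7 come there? Judged by how far the bond changes have come at the transition state, 52% on average (under 40% early, over 60% late), the transition state is central; the per cent of the stretch says where it lies on the way, which is another measure. The path runs in one stage.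

Now Si7, O1 and C9 once more. 96% into the stretch of the path in which the bonds change, the electronic energy at B3LYP-D3(BJ)/def2-SVP in the gas phase stands at 12.6 kcal/mol above the minimum at the reactant end of the path; Si7-O1 is 1.76 Å long (bond order 0.67), Si7-C9 is 2.74 Å long (0.03). At 96% of that stretch the path is not yet at its end: the energy there lies 23.6 kcal/mol above the minimum at the product end of the path. The calculation finds a -11.0 kcal/mol reaction energy in electronic energy between the minima at the two ends of the path at B3LYP-D3(BJ)/def2-SVP in the gas phase.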